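`CO[c:4]1[cH:3][cH:1]o[cH:2]1.C[CH:8]=[O:7]>>CO[C:4]1=[CH:3][C@@H:1]2O[C@H:2]1[C@@H:8](C)[O:7]2`

`CO[c:4]1[cH:3][cH:1]o[cH:2]1.FC(F)(F)[CH:8]=[O:7]>>CO[C:4]1=[CH:3][C@H:1]2O[C@@H:2]1[C@H:8](C(F)(F)F)[O:7]2`

The two reactions drawn here belong to one class: read from left to right, each is a hetero-Diels-Alder reaction of a diene with a heterodienophile.

The diene is the same in both reactions: a five-membered furan ring with a methoxy group on C4. The ring oxygen sits between C1 and C2, the two ring carbons that react, and C3 and C4 are the inner carbons of the diene. The partner each time is an aldehyde, which reacts through its carbon-oxygen double bond, C8-O7. In the methyl member the aldehyde is acetaldehyde; in the trifluoromethyl member it is trifluoroacetaldehyde. That group is the one change, and it sits directly on C8, an atom that takes on a new bond in the reaction. In both reactions C2-C8 forms and C1-O7 forms. No connection between atoms is broken as drawn. C8-O7, C2-C4 and C3-C1 each drop to a single bond, and C4-C3 rises to a double bond. Each product is a bridged bicycle with C1 and C2 as bridgeheads, joined by the furan oxygen, by C3 and C4, and by C8 and O7, with the methyl or trifluoromethyl group on C8.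

No lower barrier is named where the two lie within 1.0 kcal/mol; every barrier below is an electronic energy in the gas phase; the energies at both levels rest on the geometries optimised at B3LYP-D3(BJ)/def2-SVP; either member's barrier starts from the separated molecules. Each member's transition state is the exo one; the endo paths are not compared here.

The barriers at B3LYP-D3(BJ)/def2-SVP are 19.4 kcal/mol for the methyl member and 7.8 kcal/mol for the trifluoromethyl member; the gap is 11.6 kcal/mol, and the lower barrier is the trifluoromethyl member's.

For the methyl member the barrier at B3LYP-D3(BJ)/def2-TZVP is 22.3 kcal/mol, for the trifluoromethyl member it is 11.3 kcal/mol, a gap of 11.0 kcal/mol with the trifluoromethyl member as the lower.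

Between B3LYP-D3(BJ)/def2-SVP and B3LYP-D3(BJ)/def2-TZVP the two barriers move by +2.9 kcal/mol (the methyl member) and +3.5 kcal/mol (the trifluoromethyl member): the gap (the trifluoromethyl member's barrier less the methyl member's) goes from -11.6 kcal/mol to -11.0 kcal/mol and so moves by 0.6 kcal/mol.

With 509 pairs of 516 reactions of this class counted, 3.8 kcal/mol is the median size of a barrier's move and 0.3 kcal/mol that of a gap's; eight of ten gaps move by 0.9 kcal/mol or less; counted over the 357 pairs whose gap is called at B3LYP-D3(BJ)/def2-SVP: the same order at B3LYP-D3(BJ)/def2-TZVP in 334, the other order in 1, too close to call in 22; this pair is one of those counted.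

When a further pair of the class is taken up, take the gap at B3LYP-D3(BJ)/def2-SVP as the estimate of the gap at B3LYP-D3(BJ)/def2-TZVP, usually to within 0.9 kcal/mol; against a gap's 0.3 kcal/mol, a barrier's own median move is 3.8 kcal/mol: twice as much or more; the 0.9 kcal/mol comes from the spread of the gaps' moves and says nothing of the error of either level.

Here the gap moves by 0.6 kcal/mol, which is within the allowance of 0.9 kcal/mol; the pair's order holds: the trifluoromethyl member has the lower barrier at B3LYP-D3(BJ)/def2-SVP and at B3LYP-D3(BJ)/def2-TZVP.

How often such an estimate holds was counted on some computed cases of the class; for further cases it may hold less often.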